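Let us start with what stands on the board. The reactant `C1C[C@H:3]([CH:8]=[O:9])O1` has a saturated ring of four atoms, one of them oxygen. C3 belongs to that ring and is bonded to the ring oxygen, to a ring methylene group, to H3 and to the aldehyde carbon C8. C8 in turn carries its own hydrogen and the double bond to O9. In the product `C1C[C@@:3]2(O1)[O:9][CH2:8]2` C3 has given up its hydrogen and sits in two rings at once: the old one, untouched, and a new ring of three atoms made of C3, C8 and O9.

Now we read off the bookkeeping. C3-H3 breaks. C8-H3 forms, so the hydrogen moves over to the neighbouring carbon, which ends as a methylene group. O9-C3 forms and closes the small ring. O9-C8 drops to a single bond. The link from C3 to C8 stays in place throughout. At the saddle point the reacting atoms C3, H3, C8 and O9 form a ring of four atoms. The saddle point and the minima on both sides of it were optimised at B3LYP-D3(BJ)/def2-SVP; each of the other levels is a single point on those structures.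

What do we want to know? How high is the climb for this hydrogen shift with ring closure? What do the other levels make of it? How does the product end of the path compare with the reactant end?

We need a convention before any energy goes on the board: unless something else is named, an energy here is an electronic energy at B3LYP-D3(BJ)/def2-SVP in the gas phase, and a barrier is counted from the minimum at the reactant end of the path.

For the climb, keeping the structures of the saddle point and of the minima on both sides as B3LYP-D3(BJ)/def2-SVP gave them, the barrier in electronic energy above the minimum at the reactant end of the path in the gas phase is 62.1 kcal/mol at B3LYP-D3(BJ)/def2-SVP, 61.6 kcal/mol at B3LYP/def2-SVP and 62.3 kcal/mol at M06-2X/def2-TZVP.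

Next we turn to the two ends of the path. The geometry's own level yields a 14.4 kcal/mol reaction energy in electronic energy between the minima at the two ends of the path at B3LYP-D3(BJ)/def2-SVP in the gas phase. With the dispersion term left out we have a 13.8 kcal/mol reaction energy in electronic energy between the minima at the two ends of the path at B3LYP/def2-SVP//B3LYP-D3(BJ)/def2-SVP in the gas phase. The third level returns a 10.3 kcal/mol reaction energy in electronic energy between the minima at the two ends of the path at M06-2X/def2-TZVP//B3LYP-D3(BJ)/def2-SVP in the gas phase.

Now the shifts of the barrier against the geometry's own level, in the same order. As for the dispersion term, at B3LYP-D3(BJ)/def2-SVP, in electronic energy, the D3(BJ) dispersion term moves the barrier, counted from the minimum at the reactant end of the path, by 0.5 kcal/mol, which counts as about the same. As for the third level, in electronic energy in the gas phase, the change from B3LYP-D3(BJ)/def2-SVP to M06-2X/def2-TZVP//B3LYP-D3(BJ)/def2-SVP moves the barrier, counted from the minimum at the reactant end of the path, by 0.2 kcal/mol, which counts as about the same.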